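Two ring openings to keep side by side. The ethoxycarbonyl member: `CCOC(=O)[C:9]1=[CH:2][C:4](=O)[C@@H:6]1C>>CCOC(=O)/[C:9]([CH:2]=[C:4]=O)=[CH:6]/C`. The pentafluorophenyl member: `C[C@@H:6]1[C:4](=O)[CH:2]=[C:9]1c1c(F)c(F)c(F)c(F)c1F>>C/[CH:6]=[C:9](/c1c(F)c(F)c(F)c(F)c1F)[CH:2]=[C:4]=O`.

The two reactions drawn here belong to one class: read from left to right, each is an electrocyclic ring opening of a cyclobutenone to a vinylketene.

Same in both: a four-membered carbon ring made of C9, C2, C4 and C6. C9 and C2 carry the ring double bond, and C2 has one hydrogen. C4 is the ketone carbon, with its oxygen. C6 is the saturated ring carbon, a stereocentre with one methyl group and one hydrogen. The change of bonds is also shared: C4-C6, the single bond between the ketone carbon and the methyl-bearing carbon, breaks, and no bond forms, which opens the ring into a chain. In the same step C4-C2 rises to a double bond, C9-C6 rises to a double bond, and C2-C9 drops to a single bond.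

The one group changed stands on C9. In the ethoxycarbonyl member, C9 is bonded to the carbonyl carbon of an ester group, and the ethoxy oxygen sits on that same carbon. In the pentafluorophenyl member, C9 is bonded directly to a benzene ring whose five remaining ring carbons each carry fluorine. C9 is no end of the breaking bond; it is the neighbour of C6, and both of its ring bonds change order.

Each product is an open-chain vinylketene, with the ketene unit at C2 and C4 and the alkene at C9 and C6, still carrying the group on C9 and the methyl group on C6.

All barriers here are electronic energies from one level, B3LYP-D3(BJ)/def2-SVP; either member's barrier starts from the reactant at its lowest located minimum; one set of geometries, from the gas phase, serves both media; two barriers that lie 1.0 kcal/mol or less apart count as too close to call.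

In the gas phase, the ethoxycarbonyl member has a barrier of 28.5 kcal/mol and the pentafluorophenyl member one of 30.7 kcal/mol, a gap of 2.2 kcal/mol with the ethoxycarbonyl member as the lower.

The ethoxycarbonyl member comes to a barrier of 29.2 kcal/mol in a conductor-like polarizable continuum model of toluene, the pentafluorophenyl member to one of 31.7 kcal/mol, a gap of 2.5 kcal/mol with the ethoxycarbonyl member as the lower.

The ethoxycarbonyl member's barrier moves by +0.7 kcal/mol from the gas phase to the conductor-like model of toluene, the pentafluorophenyl member's by +1.0 kcal/mol; the gap between the two, counted as the pentafluorophenyl member's barrier less the ethoxycarbonyl member's, changes from +2.2 kcal/mol to +2.5 kcal/mol, by 0.3 kcal/mol.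

For the 350 pairs counted in this class, which 307 reactions make up, a single barrier moves by a median of 0.8 kcal/mol, the gap of a pair by a median of 0.2 kcal/mol, signs left aside; eight of ten gaps keep within 0.4 kcal/mol; counted over the 237 pairs whose gap is called in the gas phase: the same order in the conductor-like model of toluene in 224, the other order in none, too close to call in 13; this pair is one of those counted.

If a further pair of this class is in question, the gap in the gas phase carries over to the conductor-like model of toluene as it is, within 0.4 kcal/mol in eight cases of ten; a barrier by itself moves by 0.8 kcal/mol in the median, at least twice as far as a gap (0.2 kcal/mol); these numbers leave aside how near the continuum model comes to the truth.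

The gap of this pair moves by 0.3 kcal/mol, which lies within the 0.4 kcal/mol of eight in ten; and the order stands: the lower barrier is the ethoxycarbonyl member's in the gas phase and in the conductor-like model of toluene.

How often such an estimate holds was counted on some computed cases of the class; for further cases it may hold less often.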